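Which bonds have to be made and broken in `C/[N:9]=[C:8](\C)[O:7][C:2](=O)c1ccccc1Cl>>C[N:9]([C:8](C)=[O:7])[C:2](=O)c1ccccc1Cl`?

N9-C2 has to form and O7-C2 has to break. As drawn, from left to right, this step is a Mumm rearrangement.

Take the left side. The reactant is an open-chain molecule built around C8, which carries a methyl group, a double bond to N9 and a single bond to O7. N9 bears a methyl group of its own and has C8 as its other partner. O7 links C8 to C2. C2 is the carbon of a carbonyl group, and it is attached to a benzene ring. The ring carbon next to the one bearing C2 carries a chlorine atom.

Now the right side. The product is an imide, in which N9 bears three carbon partners: its methyl group, C8 and C2. C2 is still a carbonyl carbon on the same chlorinated ring, and it passes from O7 to N9. C8 keeps its methyl group and becomes a carbonyl carbon too, with O7 as its carbonyl oxygen. C8-O7 rises to a double bond. C8-N9 drops to a single bond.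

The geometries come from B3LYP-D3(BJ)/def2-SVP and stay the same at both levels; the comparison is of electronic energies in the gas phase; each reaction energy is taken between the reactant and the product, each at its lowest located minimum.

This step's reaction energy reads -17.4 kcal/mol at B3LYP/def2-SVP and -20.5 kcal/mol at B3LYP-D3(BJ)/def2-SVP, a shift of -3.1 kcal/mol.

Within the class, over 147 counted steps, the median shift is -2.5 kcal/mol and eight of ten fall between -3.3 kcal/mol and -1.1 kcal/mol; this step, one of those counted, lies inside that span.

As to a further step of the class, the class's rule gives that step's reaction energy at B3LYP-D3(BJ)/def2-SVP as the one at B3LYP/def2-SVP less 2.5 kcal/mol, give or take 1.4 kcal/mol (how far that span reaches from its median); that margin is on the change of level alone.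

For this step the rule yields -17.4 kcal/mol less 2.5 kcal/mol, that is -19.9 kcal/mol; at B3LYP-D3(BJ)/def2-SVP the calculation gives -20.5 kcal/mol, 0.6 kcal/mol away, inside the margin.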